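The problem as set: take the rearrangement `C[C:8]1(C)N/[C:2]1=[N:7]/[C:6](N)=O>>C[C:8](C)(N[C:2]#[N:7])[C:6](N)=O`, in which a three-membered ring opens and the carbamoyl group changes its place of attachment. How high is the barrier above the reactant, and is the transition state early, central or late?

The RGD1 data set gives the saddle point and the energies: electronic energies at B3LYP-D3/TZVP in the gas phase, each side as the set optimised it. Ours, on the set's geometries, are the bond orders (Wiberg, IAO basis) and the IAO charges, at B3LYP-D3(BJ)/def2-SVP. The set assigned the saddle point to this reaction with a trained classifier, and it reports no path followed from it at a DFT level.

Read the structures side by side. In the reactant C8 bears two methyl groups and sits in a three-membered ring with C2 and a ring nitrogen. C2 carries a double bond to N7 outside the ring, and N7 is bonded to the carbamoyl carbon C6. In the product the ring is gone, the former ring nitrogen bears a cyano group made of C2 and N7, and C6 is bonded to C8. So C8-C2 breaks, C6-N7 breaks and C8-C6 forms. The four reacting atoms make a four-membered ring at the saddle point.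

The forecaster reasoned that the two methyl groups would steady positive character on C8 as the ring bond gave way. It thought that the nitrogen side could carry negative charge with help from the carbonyl oxygen. The forecaster expected C6 to hover between N7 and C8, with the old bond stretched and the new contact the longer of the two. It argued that ring opening and a new triple bond should give a driving force that would pull the barrier down.

On the carbamoyl carbon and the nitrogen it is parting with: the blind forecast of 1.85 Å for C6-N7 at the transition state is 0.01 Å longer than the calculated value and counts as a hit. On its new contact: the forecast of 2.25 Å for C8-C6 is 0.02 Å longer than the calculated value and counts as a hit. The ring bond shows C8-C2 measuring 1.88 Å. On how far the bonds have come: the three forming and breaking bonds have made 54% of their change in bond order on average, and this is a central transition state.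

Now the energies. The calculation gives a reaction energy of -22.5 kcal/mol. For the climb it gives a 77.8 kcal/mol barrier above the reactant. On that height: the blind forecast of 25.0 kcal/mol for the barrier lies 52.8 kcal/mol under the calculated value. For the way back the calculation gives a reverse barrier above the product that comes to 100.3 kcal/mol.

In short: a barrier of 77.8 kcal/mol above the reactant at B3LYP-D3/TZVP; a central transition state.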